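The question is which bonds the step below makes and breaks, and whether the step stands with its class. The reaction as drawn, `CO/[CH:8]=[CH:3]/[CH2:9][B:4](OC)OC.[CH2:1]=[O:2]>>CO[C@H:8]([CH:3]=[CH2:9])[CH2:1][O:2][B:4](OC)OC`, has a methoxy group on C8 and two methoxy groups on B4. The step drawn here, read from left to right, is an allylboration of an aldehyde. The left side holds two molecules. One is both an enol ether and a boronic ester: C8 bears the methoxy group and one hydrogen, C3 bears one hydrogen, and the methylene carbon C9 carries B4. The other is formaldehyde, in which C1 bears two hydrogens and is doubly bonded to O2. The right side holds one molecule, a borate ester in which B4 bears three oxygen atoms: O2 and the two of the methoxy groups. Two bonds are new: C8-C1 forms between the two carbon skeletons, and B4-O2 forms at the boron. One bond is gone: C9-B4 breaks, and B4 passes from carbon to oxygen. C8-C3 drops to a single bond, C3-C9 rises to a double bond, and O2-C1 drops to a single bond. On the product side C8 bears four different groups and is drawn with a defined configuration. All energies are electronic energies in the gas phase; one set of geometries, optimised at B3LYP-D3(BJ)/def2-SVP, serves both levels; a reaction energy is the difference between the separate, relaxed molecules of the two sides. This step's reaction energy reads -42.5 kcal/mol at B3LYP/def2-SVP and -48.2 kcal/mol at B3LYP-D3(BJ)/def2-SVP; the shift is -5.7 kcal/mol. Within the class, over 98 counted steps, the median shift is -5.9 kcal/mol, with eight of ten between -7.0 kcal/mol and -4.7 kcal/mol; among those counted, this step lies inside that span. Given a further step of the class, the class's rule gives its reaction energy at B3LYP-D3(BJ)/def2-SVP as the one at B3LYP/def2-SVP less 5.9 kcal/mol, give or take 1.2 kcal/mol, as far as that span reaches from the median; that margin is on the change of level alone. On this step: -42.5 kcal/mol less 5.9 kcal/mol gives -48.4 kcal/mol; at B3LYP-D3(BJ)/def2-SVP the calculation gives -48.2 kcal/mol, a gap of 0.2 kcal/mol, inside the margin.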